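The bonds to make and break in `C[N-:6][N+:7]#[C:1]C(F)(F)F.CN(C)[CH:3]=[CH2:4]>>CN(C)[C@@H:3]1[N:6](C)[N:7]=[C:1](C(F)(F)F)[CH2:4]1`: C1-C4 forms, N6-C3 forms, C1-N7 drops to a double bond and C4-C3 drops to a single bond. Nothing on the drawing is lost outright: no atom leaves, and every heavy atom of the two reactants ends up in the one product.

Take the reactant `C[N-:6][N+:7]#[C:1]C(F)(F)F`. Its reacting atoms are connected in the sequence N6, N7, C1. N6 carries a methyl group and the formal negative charge, N7 carries the formal positive charge, and N7 is joined to C1 by a triple bond. C1 carries the trifluoromethyl group. So this reactant offers two reacting ends, N6 and C1, with N7 between them.

The other reactant is the alkene `CN(C)[CH:3]=[CH2:4]`. C3 carries the dimethylamino group and one hydrogen, and C4 is the methylene end. Its two reacting ends are C3 and C4, joined by the double bond.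

Now the pairing, read off the product `CN(C)[C@@H:3]1[N:6](C)[N:7]=[C:1](C(F)(F)F)[CH2:4]1`. N6 ends up on C3 and C1 ends up on C4, so a ring of five atoms closes, running C3, N6, N7, C1, C4 as drawn. The one double bond of that ring lies between C1 and N7. N6 keeps its methyl group, C1 keeps the trifluoromethyl group, and C3 keeps the dimethylamino group and now also bears N6, which makes it a stereocentre, drawn as one configuration. C4 is a ring methylene between C3 and C1.

The whole change is one reaction step, and at its saddle point the reacting atoms form a ring of five atoms. What barrier does this step have?

No structure was relaxed in a solvent: each number there rests on single points at the gas-phase geometries and is set against the gas phase; energies are electronic, at B3LYP-D3(BJ)/def2-SVP, the barrier counted from the complex of the two partners; 0.5 kcal/mol or less counts as about the same. The calculation finds a barrier of 1.9 kcal/mol in the gas phase for this step. With the conductor-like model, acetonitrile raises the barrier by 0.6 kcal/mol; toluene raises it by 0.3 kcal/mol: the second counts as about the same as in the gas phase. With SMD, acetonitrile raises the barrier by 0.6 kcal/mol; toluene raises it by 0.2 kcal/mol: the second counts as about the same as in the gas phase. For each solvent the two continuum models, the conductor-like one and SMD, give barriers within 0.5 kcal/mol of each other. By charge is meant the IAO charge. The labelled atoms are C1 with its trifluoromethyl group, N7 beside it, N6 with its methyl group, C3 with its dimethylamino group and the methylene carbon C4; at these atoms C1-C4 and N6-C3 form, C1-N7 drops to a double bond and C4-C3 drops to a single bond. The labelled atoms bear about as much charge, whatever its sign, at the transition state as at the reactant end of the path. In every 100 steps computed alike whose labelled atoms bear about as much charge, signs aside, at the transition state, acetonitrile in the conductor-like model lowers the barrier in 55, raises it in 12 and leaves it about the same in 33: this step belongs to the 12 with the higher barrier; in SMD acetonitrile raises this step's barrier.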